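Look at the molecule with me before you think about any energy. The reactant is `CC(C#N)CC=O`, with labels `C[CH:8]([C:2]#N)[CH2:5][CH:3]=O`. C8 carries a methyl group, a hydrogen and the cyano group, whose carbon is C2. Next to C8 stands the methylene carbon C5, and C5 is bonded to C3, the carbon of the aldehyde group. The products are propene, `C=CC`, and the small fragment `N#CC=O`, in which the cyano carbon sits on the aldehyde carbon.

Which bonds must change? Read them off the drawings. C8-C2 breaks, C5-C3 breaks, and C3-C2 forms. C8-C5 rises to a double bond, the one you see in propene. The four atoms C2, C8, C5 and C3 are the reacting atoms, and at the transition state they make a ring of four atoms.

What would one expect from the structures alone? A forecaster who saw no number reasoned as follows. It thought that a shift of a carbon group across four centres should be costly. The forecaster argued that the linear cyano group could bridge two carbons in transit, so the cost should be eased somewhat, and from this it guessed its barrier. The forecaster reasoned that the aldehyde carbon should attract the cyano carbon, and that the methyl group on C8 should help the cyano group to leave. It therefore expected C8-C2 to change before C5-C3. The forecaster pictured a migration phase and then a fragmentation phase, a path in two stages. It also reasoned that the loss in bonding should pull the transition state toward the middle, so it guessed a central one.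

Now walk along the path. Two conventions come before the numbers. On energies: unless something else is named, an energy here is an electronic energy at B3LYP-D3(BJ)/def2-SVP in the gas phase, and a barrier is counted from the minimum at the reactant end of the path. On bonds: by bond order is meant the Wiberg bond order in the IAO basis.

Where do the atoms of the ring stand at the start of the stretch? Keep your eye on the distance between the cyano carbon and the aldehyde carbon, and on the two bonds that are to be given up: 3% into the stretch of the path in which the bonds change, the electronic energy at B3LYP-D3(BJ)/def2-SVP in the gas phase stands at 23.9 kcal/mol above the minimum at the reactant end of the path; C3-C2 is 2.25 Å long (bond order 0.07), C8-C2 is 1.62 Å long (0.95), C5-C3 is 1.52 Å long (0.97).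

How high is the top? In the calculation the path passes over a 77.3 kcal/mol barrier in electronic energy above the minimum at the reactant end of the path at B3LYP-D3(BJ)/def2-SVP in the gas phase. A second functional on the same geometries puts it at a 79.7 kcal/mol barrier in electronic energy above the minimum at the reactant end of the path at ωB97M-V/def2-TZVP//B3LYP-D3(BJ)/def2-SVP in the gas phase. On the height, the blind forecast of 52.0 kcal/mol for the barrier in electronic energy above the minimum at the reactant end of the path at B3LYP-D3(BJ)/def2-SVP in the gas phase lies 25.3 kcal/mol under the calculated value.

Where on the stretch does that top lie? The transition state lies at 50% of the stretch of the path in which the bonds change. As for its character, the blind forecast that the transition state would be central holds: judged by how far the bond changes have come, the transition state is central.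

Now ask how the three bonds are spaced along the way. For the cyano group's old bond, C8-C2 reaches half of its change at 37% of the stretch of the path in which the bonds change. For the bond to the aldehyde carbon that is given up, C5-C3 reaches half of its change at 64% of that stretch. The sequence: the blind forecast that C8-C2 would change before C5-C3 along the path holds: along the path C8-C2 changes before C5-C3. And the new bond? Along the path C5-C3 lags behind C3-C2.

Does the path fall into separate phases? The blind forecast that the path would run in two stages does not hold: along the path the bonds change in one stage.

Go on to the product end and look at the same three distances once again, now with the cyano carbon on its new partner and propene set free: 100% into the stretch of the path in which the bonds change, the electronic energy at B3LYP-D3(BJ)/def2-SVP in the gas phase stands at 42.4 kcal/mol above the minimum at the reactant end of the path; C3-C2 is 1.49 Å long (bond order 0.98), C8-C2 is 2.55 Å long (0.02), C5-C3 is 2.30 Å long (0.12).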